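What happens to the bonds in the step `N/C=[CH:2]\[C:3]([OH:5])=[CH2:8]>>[H]/[O+:5]=[C-:3]\[CH2:8]/[CH:2]=C\N`, and how far apart do its barriers stand between two kinds of calculation? In the reactant `[CH2:8]=[C:3]([OH:5])/[CH:2]=C\N`, C3 bears a hydroxyl group and is double-bonded to the methylene end C8, while C2 bears one hydrogen and is double-bonded to a carbon that carries the amino group. A class here gathers steps in which the same bonds change; in this step a carbon-carbon bond forms, a carbon-carbon bond breaks, a carbon-oxygen single bond becomes a double bond and a carbon-carbon double bond becomes a single bond; its fellow members are steps that start from one molecule, from a public data set, recomputed here. The sorting looks at the changing bonds and at which of them share an atom, at nothing beyond in the molecule; the members hold up to 10 non-hydrogen atoms.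

The reactant is a chain of four carbons with two double bonds, an enol at one end and an enamine at the other, joined through the single bond between C2 and C3. C2 is the atom that changes its partner: C3-C2 breaks and C2-C8 forms, which carries C2 and its amino-bearing vinyl unit from C3 over to the adjacent carbon C8. On C3, the bond C3-C8 drops to a single bond and C3-O5 rises to a double bond. In the product `[H]/[O+:5]=[C-:3]\[CH2:8]/[CH:2]=C\N`, C3 is the end of the carbon chain and has two neighbours, O5 and C8, with a formal negative charge on C3 and a formal positive charge on O5, which bears its hydrogen. C8 is now a methylene group between C2 and C3. At the saddle point, C2, C3 and C8 form a ring of three atoms, and O5 lies outside that ring.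

Both barriers are electronic energies in the gas phase, counted from the minimum at the reactant end of the path, on geometries from B3LYP-D3(BJ)/def2-SVP. This step's barrier is 69.3 kcal/mol at B3LYP-D3(BJ)/def2-SVP and 69.1 kcal/mol at ωB97M-V/def2-TZVP: it moves by -0.2 kcal/mol. Eight of ten of the 73 steps of its class computed alike show a move between -4.4 kcal/mol and -0.3 kcal/mol, with a median of -2.7 kcal/mol: this step lies over the upper end of that span. An estimate for a next step of the class computed alike: its barrier at B3LYP-D3(BJ)/def2-SVP and the class's median on top, 2.4 kcal/mol either way, for the barrier at ωB97M-V/def2-TZVP; eight of ten or more of the counted steps bear that out. Two distances for this step: 0.2 kcal/mol between its barriers at B3LYP-D3(BJ)/def2-SVP and at ωB97M-V/def2-TZVP as they stand, 2.5 kcal/mol once the median is added (66.6 kcal/mol): the latter is outside the allowance; for this one step adding the median widens the miss. This step is itself among the 73 steps counted.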